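The fused aromatic rings, the phenoxyphenyl arm and the amino acid tail stay the same on both sides of the step. I start from the drawing: `O=C([C@@H](C)[NH:5][C@@H:4]1[CH2:9][CH2:10][C@@H:7]([CH2:1][CH2:6]1)[n:8]1cc(-c2ccc(cc2)Oc2ccccc2)c2c(nc[n:3]c21)N)O`. I look for the part that moves, and I find the ring C4-C6-C1-C7-C10-C9. No bond forms or breaks: this is a cyclohexane ring moving out of its chair. I note that C6, C1, C10 and C9 are plain methylene carbons. All the weight sits on C4 and C7, at opposite ends of the ring. The origin of both geometries and energies is OrbMol v2, which is a neural network potential. I read the groups next. C4 carries N5. N5 carries H5 and a carbon with a methyl group and a carboxylic acid. C7 carries N8, which belongs to a pyrrole ring. That pyrrole ring shares an edge with a pyrimidine ring, and the pyrimidine ring holds N3 and an amino group. N3 and N8 both sit on the same fusion carbon. The phenoxyphenyl arm hangs from the pyrrole ring, far from the cyclohexane ring.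

The drawing leaves me with questions. How do N5 and N8 stand on the ring at the start? Is this chair the lower one? What shape does the ring reach? How deep is the pucker along the way? Does H5 find N3 across the ring? What does the step cost?

In the chair, N5 on C4 is axial and N8 on C7 is equatorial. Whether this chair is the lower of the two was not computed. The two minima are a chair and a boat-like form. The total pucker of the ring moves from 0.57 Å through 0.57 Å in the transition structure to 0.73 Å. The distance H5···N3 passes from 3.0 Å through 2.2 Å in the transition state to 2.2 Å. I keep those shapes in mind and turn to the energy scale. The potential approximates ωB97M-V with def2-TZVPD. I set my reference before I read any energy. Gas-phase electronic energy is meant, measured from the starting minimum. The step from the chair carries an 8.2 kcal/mol barrier. The barrier is that of a single starting conformer. Counted from the start, the final form is 5.1 kcal/mol higher. The boat-like form then has 3.1 kcal/mol for the reverse step. This is the first leg of a ring inversion; the way on to the other chair was not computed.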